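Let us read the board before anything else. The bromo member is drawn here: `Br[C:8]([CH:4]=[CH2:6])=[CH2:1].N#C[C:9]#[C:3]C#N>>N#C[C:9]1=[C:3](C#N)[CH2:1][C:8](Br)=[CH:4][CH2:6]1`. The cyclopropyl member carries a cyclopropyl ring in place of the bromine on C8: `C1CC1[C:8]([CH:4]=[CH2:6])=[CH2:1].N#C[C:9]#[C:3]C#N>>N#C[C:9]1=[C:3](C#N)[CH2:1][C:8](C2CC2)=[CH:4][CH2:6]1`. The partner in both is the alkyne `N#C[C:9]#[C:3]C#N`, with one cyano group on each of C9 and C3. Two bonds form, C6-C9 and C1-C3. C4-C8 rises to a double bond, while C6-C4 and C8-C1 drop to single bonds and C3-C9 drops from a triple to a double bond. Each product is a ring of six carbons, and the varied group stays on that ring. The varied group stands on C8, an inner carbon of the diene. C8 is joined directly to C1, which places the group next to an atom that gains a bond.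

What should a change at this position do? The forecaster reasoned that the diene would give electrons and the alkyne would accept them. It expected the barrier to fall as the diene grew richer in electrons at C1 and C6. The forecaster thought the bromine would pull electron density out of the diene. It reasoned that the cyclopropyl group would be a true donor, and it pictured the bent ring bonds raising the occupied frontier orbital of the diene. The forecaster concluded that the cyclopropyl member would have the lower barrier, and it guessed the width of the gap between the two.

Here the level is ωB97M-V/def2-TZVP//B3LYP-D3(BJ)/def2-SVP in the gas phase, energies are told in electronic energy and a barrier is measured from the separated molecules, save where something else is named. As to the ordering of the pair, the blind forecast that the cyclopropyl member would have the lower barrier holds: the barrier in electronic energy above the separated molecules at ωB97M-V/def2-TZVP//B3LYP-D3(BJ)/def2-SVP in the gas phase for the cyclopropyl member, 13.9 kcal/mol, is lower than that for the bromo member, 16.9 kcal/mol. Read across the pair, the barrier in electronic energy above the separated molecules at ωB97M-V/def2-TZVP//B3LYP-D3(BJ)/def2-SVP in the gas phase of the bromo member lies 3.0 kcal/mol above that of the cyclopropyl member. On the width of the gap, the blind forecast of 2.5 kcal/mol for the gap by which the cyclopropyl member would lie below the other, both barriers taken in electronic energy above the separated molecules at ωB97M-V/def2-TZVP//B3LYP-D3(BJ)/def2-SVP in the gas phase, came out 0.5 kcal/mol too small, which counts as a hit. For comparison, the barrier in electronic energy above the separated molecules at B3LYP-D3(BJ)/def2-SVP in the gas phase for the bromo member, 12.3 kcal/mol, is higher than that for the cyclopropyl member, 8.8 kcal/mol.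

Now we turn to the saddle points, with a word on how we count bonds: the bond orders are of Wiberg's kind, in the IAO basis, at B3LYP-D3(BJ)/def2-SVP. Where do they lie along the path? The transition state is early in both members. We begin beside the varied group, at C1-C3: C1-C3 at the transition state of the bromo member, 2.25 Å, is shorter than C6-C9, 2.39 Å. With the other group on C8, C1-C3 at the transition state of the cyclopropyl member, 2.22 Å, is shorter than C6-C9, 2.46 Å. Set side by side, the two members are about the same in the C1-C3 distance, the share of its change in bond order that C6-C9 has made and the share of its change in bond order that C1-C3 has made, all at the transition state. That leaves the other end of the diene, where C6 meets C9: C6-C9 at the transition state of the cyclopropyl member, 2.46 Å, is longer than that bond at the transition state of the bromo member, 2.39 Å.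

Now the products, `N#CC1=C(C#N)CC(C2CC2)=CC1` and `N#CC1=C(C#N)CC(Br)=CC1`. At the end of the step, the reaction energy in electronic energy between the separate, relaxed molecules of the two sides at ωB97M-V/def2-TZVP//B3LYP-D3(BJ)/def2-SVP in the gas phase for the cyclopropyl member, -72.6 kcal/mol, is lower than that for the bromo member, -70.9 kcal/mol.

Does the C6-C9 distance at the transition state go along with the barrier here?

In this pair the lower barrier in electronic energy above the separated molecules at ωB97M-V/def2-TZVP//B3LYP-D3(BJ)/def2-SVP in the gas phase goes with the longer C6-C9 distance at the transition state.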